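`CC[C:3](C)=[N+:9]=[N-:8].CC(C)C[C:6]#[CH:2]`

An ethyl and a methyl group sit on the diazo carbon C3 and an isobutyl group on the alkyne carbon C6, while C2 is the terminal alkyne carbon with its one hydrogen: `CC[C:3](C)=[N+:9]=[N-:8].CC(C)C[C:6]#[CH:2]>>CC[C@:3]1(C)[N:9]=[N:8][C:6](CC(C)C)=[CH:2]1`. As drawn, from left to right, this step is a 1,3-dipolar cycloaddition of a diazo compound to an alkyne. The diazo compound `CC[C:3](C)=[N+:9]=[N-:8]` has C3 double-bonded to N9, which carries a formal positive charge, and N9 is joined to the terminal N8, which carries a formal negative charge. The alkyne `[CH:2]#[C:6]CC(C)C` has its triple bond between C2 and C6. Two bonds form: C3-C2 joins the diazo carbon to the terminal alkyne carbon, and N8-C6 joins the terminal nitrogen to the substituted alkyne carbon. C3-N9 drops to a single bond, and C2-C6 drops to a double bond. The product `CC[C@@:3]1(C)[CH:2]=[C:6](CC(C)C)[N:8]=[N:9]1` is a five-membered ring that runs C3, N9, N8, C6, C2, and it bears no formal charges. In it C3 is a stereocentre, drawn with one configuration. The geometries are those optimised in the gas phase, and a solvent model enters by single-point energies on them; the zero of every barrier is the separated molecules; the level is B3LYP-D3(BJ)/def2-SVP throughout, and the kind of energy is electronic. This step's barrier stands at 8.8 kcal/mol in the gas phase and at 9.8 kcal/mol in a conductor-like polarizable continuum model of toluene, a shift of +1.0 kcal/mol with the change of medium. Looking at all 739 counted steps of this class, the median shift of the barrier is +1.0 kcal/mol; eight of ten lie between +0.1 kcal/mol and +1.7 kcal/mol; this step is not one of the counted; it lies within that span. Where a further step of this class comes in, add 1.0 kcal/mol to its barrier in the gas phase to estimate the one in the conductor-like model of toluene; the margin that goes with the estimate is 0.9 kcal/mol, the span's greatest distance from the median; such a margin leaves the continuum model's own error aside; the margin of this class is larger than half of its median shift (0.9 kcal/mol against 1.0 kcal/mol): in eight of ten counted steps the barrier shifts the same way, by +0.1 kcal/mol at one end and +1.7 kcal/mol at the other, so the class gives the direction and not the size. For the step at hand, 8.8 kcal/mol plus 1.0 kcal/mol gives 9.8 kcal/mol, the very value computed in the conductor-like model of toluene, to the tenth; without the 1.0 kcal/mol of the rule the gap is 1.0 kcal/mol.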